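Here is the step on the page: `CC(C)(C)[C:2]#[CH:4].C[BH:7]C>>CC(C)(C)[C:2](=[CH2:4])[B:7](C)C`. The forecaster pictured the empty orbital on B7 reaching for the triple bond and H7 passing from boron to carbon in a single motion. The step drawn here, read from left to right, is a hydroboration of an alkyne by a free monomeric borane, boron and hydrogen adding to one side over four centres. Partner A is `[CH:4]#[C:2]C(C)(C)C`, which bears C2 and C4, and partner B is `C[BH:7]C`, which bears B7 and H7.

Read the drawing slowly. In partner A the triple bond runs between C2 and C4; C2 carries the tert-butyl group, and C4 is the terminal carbon with its own hydrogen. In partner B, the boron atom B7 carries two methyl groups and H7. Two bonds form, C2-B7 and C4-H7, and one breaks, B7-H7, while C2-C4 drops to a double bond. Boron ends up on the carbon with the tert-butyl group, and H7 ends up on the terminal carbon.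

The forecaster judged this placing of boron a poor one. It reasoned that the two methyl groups on boron would have to sit close to the tert-butyl group. It reasoned further that partial positive character would develop on C4, with less support at that terminal carbon. The forecaster concluded that both effects would push the barrier up, and it put a raised figure on the climb from the complex.

The forecaster then turned to the shape of the transition state. It expected boron to be already close to carbon. The tert-butyl group on C2 should keep the C2-B7 distance on the long side of the usual. The forecaster expected C4-H7 to be well on the way to a full bond. It pictured B7-H7 as partly broken and both new bonds as substantially developed. The forecaster concluded that the transition state would sit midway between complex and product, a central one.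

Now for the energies. The level is ωB97M-V/def2-TZVP//B3LYP-D3(BJ)/def2-SVP in the gas phase and the energies are given in free energy (low modes after Grimme, 1 atm), unless something else is named; a barrier is counted from the complex of the two partners. The calculation gives a 10.3 kcal/mol barrier in free energy (low modes after Grimme, 1 atm) above the complex of the two partners at ωB97M-V/def2-TZVP//B3LYP-D3(BJ)/def2-SVP in the gas phase. The blind forecast of 18.0 kcal/mol for the barrier in free energy (low modes after Grimme, 1 atm) above the complex of the two partners at ωB97M-V/def2-TZVP//B3LYP-D3(BJ)/def2-SVP in the gas phase came out 7.7 kcal/mol too high. Across the whole step comes a -35.2 kcal/mol reaction energy in free energy (low modes after Grimme, 1 atm) between the minima at the two ends of the path at ωB97M-V/def2-TZVP//B3LYP-D3(BJ)/def2-SVP in the gas phase.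

Next come the distances, bond by bond, starting with the new bond to boron. The optimised structure has a C2-B7 distance of 1.92 Å at the transition state. The forecast of 2.05 Å for C2-B7 came out 0.13 Å too long, which counts as a hit. The finished bond comes with a C2-B7 distance of 1.58 Å at the product end of the path.

The other new bond runs from the terminal carbon to the travelling hydrogen. Here the optimised structure has a C4-H7 distance of 1.97 Å at the transition state. The forecast of 1.55 Å for C4-H7 came out 0.42 Å too short. The finished bond comes with a C4-H7 distance of 1.09 Å at the product end of the path. The bond that has to go starts with a B7-H7 distance of 1.22 Å at the reactant end of the path and stands with a B7-H7 distance of 1.23 Å at the transition state.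

Distances alone leave open how much bonding is there, and how much charge has moved. By bond order is meant the Wiberg bond order in the IAO basis, by charge the IAO charge, at B3LYP-D3(BJ)/def2-SVP. The bond order of C4-H7 at the transition state, 0.07, is smaller than that of C2-B7, 0.43. The old multiple bond stands with C2-C4 with a bond order of 2.40 at the transition state.

Which pair of orbitals lies closer across the two partners? The gap from the HOMO of partner B to the LUMO of partner A at B3LYP-D3(BJ)/def2-SVP, 9.7 eV, is larger than the gap from the HOMO of partner A to the LUMO of partner B at B3LYP-D3(BJ)/def2-SVP, 6.6 eV. As for the charge, partner A has given up 0.26 e of charge at the transition state, and partner B has taken up 0.26 e of charge at the transition state.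

The last question is how far each bond has come. C2-B7 has made 41% of its change in bond order at the transition state, and C4-H7 has made 7% of its change in bond order. For the third bond, B7-H7 has made 14% of its change in bond order. On average the three forming and breaking bonds stand at 21% of their change in bond order. The blind forecast that the transition state would be central does not hold: the transition state is early.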